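`C/[CH:4]=[CH:9]\OC(F)(F)F.CC(C)[C:2](=[O:7])[O:10][OH:1]>>C[C@@H:4]1[C@H:9](OC(F)(F)F)[O:1]1.CC(C)[C:2]([OH:7])=[O:10]`

`C/[CH:4]=[CH:9]\CC#N.CC(C)[C:2](=[O:7])[O:10][OH:1]>>C[C@H:4]1[C@@H:9](CC#N)[O:1]1.CC(C)[C:2]([OH:7])=[O:10]`

The two reactions shown share their class: either one, taken from left to right as drawn, is an epoxidation of an alkene by a peracid (the Prilezhaev reaction).

The single change between the two structures is the group on C9: a trifluoromethoxy group in the trifluoromethoxy member, a cyanomethyl group in the cyanomethyl member. The left-hand side of each reaction holds an alkene, with C4 and C9 joined by a double bond, and a peracid, in which C2 bears O7 and O10, O10 is bonded to O1, and O1 carries H1. The right-hand side of each holds an epoxide and a carboxylic acid. The epoxide ring is three-membered. Its atoms are C4, C9 and O1, and its oxygen is the O1 of the peracid. In the carboxylic acid, C2 bears O10 and O7, and O7 carries the former H1. The bond changes are the same in both members. C4-O1, C9-O1 and H1-O7 are new bonds; O1-H1 and O1-O10 are lost. C4-C9 drops to a single bond, C2-O7 drops to a single bond, and O10-C2 rises to a double bond. The trifluoromethoxy group is bound to C9 through its oxygen atom, and its three fluorine atoms stand on the carbon beyond that oxygen. The cyanomethyl group is bound to C9 through its methylene carbon, and its cyano group stands beyond that carbon. On the left-hand side, C9 is an alkene carbon; on the right-hand side, it is a ring carbon bonded to O1. On both sides, and in both members, the varied group stands directly on C9, an atom whose bonds change, and next to C4.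

A reaction energy is, for both members, the difference between the separate, relaxed molecules of the two sides, left-hand side subtracted from right-hand side; the four numbers rest on the structures optimised in the gas phase; lower means further towards the negative; at 1.0 kcal/mol or less apart, two reaction energies are too close to call; what is compared throughout is the electronic reaction energy at B3LYP-D3(BJ)/def2-SVP.

The trifluoromethoxy member's reaction energy in the gas phase amounts to -50.8 kcal/mol, the cyanomethyl member's to -50.0 kcal/mol; with a difference of 0.8 kcal/mol no lower member is named.

In a conductor-like polarizable continuum model of acetonitrile the trifluoromethoxy member shows a reaction energy of -53.4 kcal/mol, the cyanomethyl member one of -52.1 kcal/mol: a difference of 1.3 kcal/mol, and the trifluoromethoxy member lies lower.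

On paper, the cyanomethyl member's reaction forwards and the trifluoromethoxy member's backwards add up to an exchange, whose energy is the cyanomethyl member's reaction energy less the trifluoromethoxy member's.

The shifts from the gas phase to the conductor-like model of acetonitrile are -2.6 kcal/mol (the trifluoromethoxy member) and -2.1 kcal/mol (the cyanomethyl member); that takes the difference from +0.8 kcal/mol to +1.3 kcal/mol: a change of 0.5 kcal/mol.

In this class, where 570 pairs of 412 reactions are counted, 0.3 kcal/mol is the median size of a difference's change, 2.7 kcal/mol that of a reaction energy's shift; in eight pairs out of ten the change is 0.8 kcal/mol or less; a lower member is named in the gas phase in 314 pairs; in the conductor-like model of acetonitrile that member stays lower in 288, gives way in none, and the call is too close in 26; this pair was itself counted.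

For one more pair from the class, the difference in the gas phase serves as the estimate in the conductor-like model of acetonitrile, to within 0.8 kcal/mol eight times out of ten; the lower member stays the lower in 288 of 314 pairs that can be ranked; one reaction energy alone shifts by 2.7 kcal/mol in the median, at least double the 0.3 kcal/mol of a difference; what is measured is the change of medium, not the error of the continuum model.

For this pair the rule is off by 0.5 kcal/mol, a miss within the 0.8 kcal/mol that covers eight pairs in ten; the call is too close in the gas phase; in the conductor-like model of acetonitrile the lower reaction energy belongs to the trifluoromethoxy member.

How often such an estimate holds was counted on some computed cases of the class; for further cases it may hold less often.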